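A: Begin with what the forecaster could see. It had the two drawn structures, `[CH2:3]=[CH:8][CH2:4][O:7][c:2]1cc[cH:9][c:11](SC)[cH:6]1` and `C=CC[C@@H]1C(=O)C=CC=C1SC`, the list of bonds that change, and the level and medium. It had no energy, no length and no bond order from the calculation.

B: And what do the drawings alone say?

A: An allyl group hangs on the ether oxygen O7 through C4, and O7 sits on ring carbon C2. Next to C2 is C6, and next to that is C11, which carries the methylthio group. In the product the C6-C3 bond forms and the O7-C4 bond breaks. C2-O7 rises to a double bond, and the allyl double bond has moved to the other side of C8. C6 ends up with four single bonds and is a stereocentre.

B: How did the forecaster go from there to a barrier?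

A: The forecaster reasoned that sulfur could feed electron density into the ring and so should ease the stretching of the carbon-oxygen bond. It also expected the allyl chain to pay a price for settling between the oxygen on C2 and the sulfur on C11, and it thought that this price would cancel the electronic help. The barrier it expected was therefore that of a plain rearrangement of this kind.

B: And the look of the saddle point?

A: The forecaster argued that the step should cost energy, since the ring gives up its benzene character for a dienone. It expected a balanced transition state, neither reactant-like nor product-like. The breaking bond should be clearly stretched, and the forming bond should still be long but engaged.

B: Then to the geometry. Which atoms form the ring at the saddle point?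

A: O7, C4, C8, C3, C6 and C2, six atoms in a chair. The optimised saddle point has a single imaginary frequency of 397i cm-1. For the new bond it shows a C6-C3 distance of 2.20 Å at the transition state. On that contact, the forecast of 2.25 Å for C6-C3 was 0.05 Å too long, which counts as a hit.

B: And the ether bond?

A: Its starting value is an O7-C4 distance of 1.42 Å at the reactant end of the path. Stretched, it gives an O7-C4 distance of 2.08 Å at the transition state. The forecast of 1.95 Å for O7-C4 was 0.13 Å too short, which counts as a hit.

B: Lengths are one measure. How far have the bonds come electronically?

A: A word on the scheme: the charges are IAO charges and the bond orders are of Wiberg's kind, in the IAO basis, at B3LYP-D3(BJ)/def2-SVP. By that count, C6-C3 stands at 39% of its change in bond order at the transition state, and O7-C4 stands at 66% of its change in bond order. Put into one figure, the two forming and breaking bonds have made 53% of their change in bond order on average. Regarding where the saddle point lies on the path: the blind forecast that the transition state would be central holds: the transition state is central.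

B: Does the oxygen change its charge on the way?

A: The calculation has O7 with a charge of -0.33 e at the reactant end of the path and O7 with a charge of -0.45 e at the transition state.

B: Is there any intermediate?

A: In the calculation the path runs in one stage.

B: Now the energies. By what convention?

A: Here energies are given in free energy (harmonic, 1 M) at ωB97X-D/def2-SVP//B3LYP-D3(BJ)/def2-SVP in the gas phase, unless something else is named, and a barrier is counted from the reactant at its lowest located minimum. The balance of the step is a reaction energy of 5.8 kcal/mol in free energy (harmonic, 1 M) between the separate, relaxed molecules of the two sides at ωB97X-D/def2-SVP//B3LYP-D3(BJ)/def2-SVP in the gas phase.

B: And how high is the climb?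

A: The computed saddle point stands for a barrier in free energy (harmonic, 1 M) above the reactant at its lowest located minimum at ωB97X-D/def2-SVP//B3LYP-D3(BJ)/def2-SVP in the gas phase that comes to 39.9 kcal/mol. As to that height, the blind forecast of 33.0 kcal/mol for the barrier in free energy (harmonic, 1 M) above the reactant at its lowest located minimum at ωB97X-D/def2-SVP//B3LYP-D3(BJ)/def2-SVP in the gas phase was 6.9 kcal/mol too low.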